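The bonds that have to be made and broken stand in the atom labels of the drawn step: `Br[C:5]#[N+:2][O-:7].Cc1cccc(/[CH:6]=[N:1]/C)c1>>Cc1cccc([C@@H:6]2[O:7][N:2]=[C:5](Br)[N:1]2C)c1`. As drawn, from left to right, this step is a 1,3-dipolar cycloaddition of a nitrile oxide to an imine. The nitrile oxide `[O-:7][N+:2]#[C:5]Br` is an open chain of four atoms: C5 carries bromine and is triple-bonded to N2, and N2, with a formal positive charge, is joined to O7, with a formal negative charge. In the imine `C/[N:1]=[CH:6]/c1cccc(C)c1`, N1 is double-bonded to C6; N1 carries a methyl group, and C6 carries one hydrogen and a phenyl ring that has a methyl group meta to C6. The product `Cc1cccc([C@@H:6]2[O:7][N:2]=[C:5](Br)[N:1]2C)c1` is a five-membered ring of O7, N2, C5, N1 and C6, with no formal charges. Two bonds form: C5-N1 joins the carbon of the nitrile oxide to the imine nitrogen, and O7-C6 joins the oxygen of the nitrile oxide to the imine carbon. No link between two atoms is gone on the product side. N1-C6 drops to a single bond, and C5-N2, drawn triple in the nitrile oxide, is drawn double in the ring. C6 bears four different substituents in the product, which is drawn as one enantiomer. All energies are electronic energies in the gas phase; only the level of the energy changes: the geometries are those of B3LYP-D3(BJ)/def2-SVP; by reaction energy is meant the difference between the separate, relaxed molecules of the two sides. For this step the calculation gives a reaction energy of -46.9 kcal/mol at M06-2X/def2-TZVP and of -50.5 kcal/mol at ωB97M-V/def2-TZVP; the shift is -3.6 kcal/mol. Over 74 counted steps of this class, the shift has a median of -2.8 kcal/mol, eight of ten from -3.5 kcal/mol to -1.8 kcal/mol; this step is among those counted and lies under that span. For a further step in this class, the reaction energy at ωB97M-V/def2-TZVP is estimated as the one at M06-2X/def2-TZVP less 2.8 kcal/mol, with a margin of 1.0 kcal/mol, that span's farthest reach from its median; what the margin covers is the shift's spread among the counted steps, not the error of either level. Applied to this step, the rule turns -46.9 kcal/mol into -49.7 kcal/mol (less 2.8 kcal/mol); the value computed at ωB97M-V/def2-TZVP is -50.5 kcal/mol; the difference, 0.8 kcal/mol, is inside the margin; a step beyond the span's end nearer the median can still lie inside the margin, which is the span's longer side.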